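Take the molecule `c1cc2n(CCN[C:5]([C@H:9]3[CH2:8][CH2:6][C@H:7]([CH2:3][CH2:4]3)[c:2]3nccc[n:1]3)=O)c(C)cc2cc1`. Start at the methyl group on the indole. The indole nitrogen carries an ethylene chain, which ends at an amide nitrogen, and the amide carbon C5 is bonded to C9 of a cyclohexane ring. Across that ring, C7 holds C2 of a pyrimidine. The moving part is the ring itself, C9-C4-C3-C7-C6-C8. No bond forms or breaks: this is a cyclohexane ring passing out of its chair. The chair is the one in which C5 on C9 is axial and C2 on C7 is equatorial.

The forecaster began from the parent cyclohexane, taking its cost of leaving the chair and its twist-boat as the baseline for this ring. The axial amide group seemed to strain the start through contacts with the axial hydrogens on the same face, and leaving the chair relieved much of that, which led the forecaster to trim both the barrier and the end energy. The carbonyl group could rotate away from those contacts, however, and this kept the trimming limited. The equatorial pyrimidine lay remote from the axial hydrogens and, with its nitrogens flanking C2, had few ortho hydrogens to clash, and the forecaster judged that it added little to the cost. In the twist-boat the cis substituents came to the same side, and the amide hydrogen might have leaned towards a pyrimidine nitrogen, yet that reach looked strained and earned only a slight credit. The long indole-bearing chain was taken as a spectator that added some noise. On this reasoning the forecaster settled on a barrier and an end state each a little below the parent values.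

Now to the calculation. Behind both energies and geometries stands the neural network potential OrbMol v2. A chair stands at the start and a boat-like form at the end. The step ends before the inverted chair, which was left out. The path starts from this chair, which need not be the lower one. The potential was fitted to ωB97M-V/def2-TZVPD. How far does the ring pucker along the path? The ring's puckering amplitude is 0.58 Å in the chair, 0.58 Å at the transition state and 0.78 Å in the boat-like form. C7-C2 turns as well on the way. Numbers mean gas-phase electronic energy, measured from the first minimum. Along the path the energy climbs to a saddle point 9.6 kcal/mol above the start. The barrier comes from one starting conformer. Counted from the start, the final form is 5.8 kcal/mol higher. The profile also gives 3.8 kcal/mol for the reverse step. The guess for the barrier, 10.0 kcal/mol, turned out 0.4 kcal/mol too high. For the end minus the start the forecast came to 4.5 kcal/mol, 1.3 kcal/mol too low.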